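In `c1ccc([C:7]#[N+:9][S-:4])cc1` a phenyl group sits on C7, which is joined to N9, and the chain ends at S4, which carries a formal negative charge beside the formal positive charge on N9. In `CO/[CH:5]=[CH:6]\C` a methoxy group sits on C5 and a methyl group on C6, drawn cis across the double bond. The step as drawn is `c1ccc([C:7]#[N+:9][S-:4])cc1.CO/[CH:5]=[CH:6]\C>>CO[C@@H:5]1[C:7](c2ccccc2)=[N:9][S:4][C@@H:6]1C`. The step drawn here, read from left to right, is a 1,3-dipolar cycloaddition of a nitrile sulfide to an alkene. C7-C5 and S4-C6 form, C7-N9 drops from a triple to a double bond, and C5-C6 drops to a single bond. The product holds a five-membered ring with the methoxy group and the methyl group on neighbouring ring carbons.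

The forecaster judged this pairing of ends to be the less natural one. It reasoned that the methoxy group could not assist charge building at C6. The forecaster argued that this should cost some extra activation. It thought the nitrile sulfide an intrinsically reactive dipole, and it expected that reactivity to temper the cost. The forecaster reasoned that a poorly stabilised dipole and a carbon-carbon pi bond would give way to two new sigma bonds. It expected an exothermic step from that exchange.

For the climb and the reaction energy alike, what follows is electronic energy at ωB97M-V/def2-TZVP on geometries from B3LYP-D3(BJ)/def2-SVP in the gas phase, with each barrier counted from the separated molecules, wherever nothing else is named. The calculation places the saddle point at a barrier of 14.0 kcal/mol in electronic energy above the separated molecules at ωB97M-V/def2-TZVP//B3LYP-D3(BJ)/def2-SVP in the gas phase. The blind forecast of 13.0 kcal/mol for the barrier in electronic energy above the separated molecules at ωB97M-V/def2-TZVP//B3LYP-D3(BJ)/def2-SVP in the gas phase was 1.0 kcal/mol too low, which counts as a hit.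

The same saddle point can be quoted in other kinds of energy. Next comes a barrier of 14.6 kcal/mol in electronic energy with zero-point energy above the separated molecules at ωB97M-V/def2-TZVP//B3LYP-D3(BJ)/def2-SVP in the gas phase. Enthalpy brings a barrier of 14.2 kcal/mol in enthalpy above the separated molecules at ωB97M-V/def2-TZVP//B3LYP-D3(BJ)/def2-SVP in the gas phase.

The free energy of activation is the difference in Gibbs free energy between the saddle point and the starting state, the quantity that enters a rate constant. Its first value here is a barrier of 27.1 kcal/mol in free energy (harmonic, 1 atm) above the separated molecules at ωB97M-V/def2-TZVP//B3LYP-D3(BJ)/def2-SVP in the gas phase. Treating the low modes after Grimme yields a barrier of 27.8 kcal/mol in free energy (low modes after Grimme, 1 atm) above the separated molecules at ωB97M-V/def2-TZVP//B3LYP-D3(BJ)/def2-SVP in the gas phase. The other standard state brings a barrier of 25.2 kcal/mol in free energy (harmonic, 1 M) above the separated molecules at ωB97M-V/def2-TZVP//B3LYP-D3(BJ)/def2-SVP in the gas phase, and with the Grimme treatment a barrier of 25.9 kcal/mol in free energy (low modes after Grimme, 1 M) above the separated molecules at ωB97M-V/def2-TZVP//B3LYP-D3(BJ)/def2-SVP in the gas phase.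

The count can also start at the minimum where the two molecules already lie side by side. From there the calculation has a barrier of 20.7 kcal/mol in electronic energy above the complex of the two partners at ωB97M-V/def2-TZVP//B3LYP-D3(BJ)/def2-SVP in the gas phase. The same start yields a barrier of 22.3 kcal/mol in free energy (harmonic, 1 atm) above the complex of the two partners at ωB97M-V/def2-TZVP//B3LYP-D3(BJ)/def2-SVP in the gas phase. Counted from the complex of the two partners the barrier in electronic energy at B3LYP-D3(BJ)/def2-SVP in the gas phase is 8.6 kcal/mol higher than counted from the separated molecules. The depth of the complex is no sharp number here: in a double-zeta basis close partners borrow each other's basis functions, and that lowers both the complex and the transition state by a few kcal/mol against the separated molecules.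

The step ends in the ring. The two sides differ by a reaction energy of -47.5 kcal/mol in electronic energy between the separate, relaxed molecules of the two sides at ωB97M-V/def2-TZVP//B3LYP-D3(BJ)/def2-SVP in the gas phase. The blind forecast of -48.0 kcal/mol for the reaction energy in electronic energy between the separate, relaxed molecules of the two sides at ωB97M-V/def2-TZVP//B3LYP-D3(BJ)/def2-SVP in the gas phase was 0.5 kcal/mol too low, which counts as a hit. The path spans a reaction energy of -39.8 kcal/mol in electronic energy between the minima at the two ends of the path at ωB97M-V/def2-TZVP//B3LYP-D3(BJ)/def2-SVP in the gas phase. The geometry method has a reaction energy of -30.1 kcal/mol in electronic energy between the minima at the two ends of the path at B3LYP-D3(BJ)/def2-SVP in the gas phase.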